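`[CH:9]#[N+:5][S-:8].C[C:7](C)=[CH:2]CC#N`

What does replacing the cyanomethyl group on C2 by a 4-pyridyl ring do to the barrier and to the transition state of this addition?

In `[CH:9]#[N+:5][S-:8].C[C:7](C)=[CH:2]CC#N>>C[C:7]1(C)[CH:9]=[N:5][S:8][C@@H:2]1CC#N`, C7 carries two methyl groups, and C2 carries one hydrogen and the cyanomethyl group, a methylene bearing a cyano group. The alkene `C[C:7](C)=[CH:2]c1ccncc1` has the same skeleton, with the 4-pyridyl ring bonded directly to C2. The partner `[CH:9]#[N+:5][S-:8]` brings C9 at one end and S8 at the other, with N5 between them. Two bonds form, C9-C7 and S8-C2, and the ring of `C[C:7]1(C)[CH:9]=[N:5][S:8][C@@H:2]1CC#N` closes. The one change sits on C2, an atom that gains a bond.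

From these structures the forecaster reasoned that C2 would carry radical-like or electron-deficient character at the saddle point. A 4-pyridyl ring conjugated with the double bond should spread that character over its pi system. Its pull on the alkene orbitals should also bring them closer to those of the dipole. The forecaster thought that the cyanomethyl group could act through the sigma framework alone and could delocalize nothing at C2. The forecaster concluded that the 4-pyridyl member would have the lower barrier by a clear margin.

What follows is electronic energy at ωB97M-V/def2-TZVP on geometries from B3LYP-D3(BJ)/def2-SVP in the gas phase wherever nothing else is named, with each barrier counted from the separated molecules. For the direction of the effect, the blind forecast that the 4-pyridyl member would have the lower barrier does not hold: the barrier in electronic energy above the separated molecules at ωB97M-V/def2-TZVP//B3LYP-D3(BJ)/def2-SVP in the gas phase for the cyanomethyl member, 10.6 kcal/mol, is lower than that for the 4-pyridyl member, 12.0 kcal/mol. The blind forecast of 2.0 kcal/mol for the gap by which the 4-pyridyl member would lie below the other, both barriers taken in electronic energy above the separated molecules at ωB97M-V/def2-TZVP//B3LYP-D3(BJ)/def2-SVP in the gas phase, came out 3.4 kcal/mol too large. Taking the members in turn, the barrier in electronic energy above the separated molecules at ωB97M-V/def2-TZVP//B3LYP-D3(BJ)/def2-SVP in the gas phase of the 4-pyridyl member lies 1.4 kcal/mol above that of the cyanomethyl member.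

Now the transition states. The varied group stands on C2. The bond to ask about next is S8-C2. In the optimised structures, S8-C2 at the transition state of the cyanomethyl member, 2.83 Å, is shorter than that bond at the transition state of the 4-pyridyl member, 2.93 Å. The other forming bond is C9-C7, at the alkene end that carries the two methyl groups. The calculation has lengths of 2.21 Å for C9-C7 and 2.83 Å for S8-C2 at the transition state of the cyanomethyl member, and lengths of 2.19 Å for C9-C7 and 2.93 Å for S8-C2 at the transition state of the 4-pyridyl member.

For the reacting atoms, charges are IAO charges and bond orders are Wiberg bond orders in the IAO basis, at B3LYP-D3(BJ)/def2-SVP. The two members are about the same in the C9-C7 distance, the charge on C9, the charge on S8, the charge on C7 and the charge on C2, all at the transition state. As for the position along the path, the transition state is early in both members. The step closes at the product, and the reaction energy in electronic energy between the separate, relaxed molecules of the two sides at ωB97M-V/def2-TZVP//B3LYP-D3(BJ)/def2-SVP in the gas phase for the 4-pyridyl member, -50.9 kcal/mol, is higher than that for the cyanomethyl member, -52.1 kcal/mol.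

Which distance at the transition state goes along with the barrier in this pair?

In this pair the lower barrier in electronic energy above the separated molecules at ωB97M-V/def2-TZVP//B3LYP-D3(BJ)/def2-SVP in the gas phase goes with the shorter S8-C2 distance at the transition state.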